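`[CH:2]#[N+:4][NH-:7].c1cc([C:5]#[CH:6])co1>>c1cc(-[c:5]2[cH:2][n:4][nH:7][cH:6]2)co1`

`[CH:2]#[N+:4][NH-:7].Fc1c(F)c(F)c([C:5]#[CH:6])c(F)c1F>>Fc1c(F)c(F)c(-[c:5]2[cH:2][n:4][nH:7][cH:6]2)c(F)c1F`

Read from left to right, both reactions drawn here are of one class: each is a 1,3-dipolar cycloaddition of a nitrile imine to an alkyne.

The one change between the two drawings is the group on C5. The 3-furyl member carries a furan ring there, joined through a ring carbon that has no bond to the ring oxygen; the pentafluorophenyl member carries a benzene ring with fluorine on all five remaining ring positions. Nothing else differs. Each reaction uses the same nitrile imine, with no substituent on it: C2 holds one hydrogen and is triply bonded to N4, which bears the formal plus charge, and N4 is joined to N7, which holds one hydrogen and bears the formal minus charge. The partner in each case is a terminal alkyne, with C5 triply bonded to C6 and one hydrogen on C6. In both reactions two new bonds form, C2-C5 and N7-C6. No pair of atoms joined on the left is parted on the right: C2-N4, N4-N7 and C5-C6 all remain as bonds of the new ring. The changed group stands directly on C5, an atom that takes on a new bond, and one atom away from C6. The products are pyrazoles, each a five-membered ring running C5, C2, N4, N7, C6 and back to C5, with hydrogen on C2, N7 and C6 and the furan or fluorinated benzene ring on C5.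

Two barriers that lie 1.0 kcal/mol or less apart count as too close to call; the barriers are given in electronic energy, in the gas phase; for either member a barrier is the height above the separated molecules; the geometries come from B3LYP-D3(BJ)/def2-SVP for both levels.

At B3LYP/def2-SVP the calculation gives 13.2 kcal/mol for the 3-furyl member and 10.5 kcal/mol for the pentafluorophenyl member; between the two lies a gap of 2.7 kcal/mol, the pentafluorophenyl member being the lower.

At B3LYP-D3(BJ)/def2-SVP one finds a barrier of 8.1 kcal/mol for the 3-furyl member and of 5.2 kcal/mol for the pentafluorophenyl member; the pentafluorophenyl member's is the lower by 2.9 kcal/mol.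

From B3LYP/def2-SVP to B3LYP-D3(BJ)/def2-SVP the 3-furyl member's barrier moves by -5.1 kcal/mol and the pentafluorophenyl member's by -5.3 kcal/mol; the gap between the two, counted as the pentafluorophenyl member's barrier less the 3-furyl member's, changes from -2.7 kcal/mol to -2.9 kcal/mol, by 0.2 kcal/mol.

Over 107 counted pairs, made of 111 reactions of this class, by size, the median move is 5.4 kcal/mol for a barrier and 0.4 kcal/mol for a gap, and eight gaps of ten move by 0.8 kcal/mol or less; taken over the 54 pairs whose gap is called at B3LYP/def2-SVP: the same order at B3LYP-D3(BJ)/def2-SVP in 41, the other order in none, too close to call in 13; the class's count takes in this pair too.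

Should a further pair of this class come up, the gap at B3LYP-D3(BJ)/def2-SVP is usually found within 0.8 kcal/mol of the gap at B3LYP/def2-SVP; a barrier by itself moves by 5.4 kcal/mol in the median, at least twice as far as a gap (0.4 kcal/mol); none of these numbers says how accurate either level is.

The gap of this pair moves by 0.2 kcal/mol, which lies within the 0.8 kcal/mol that covers eight cases of ten; the pair's order holds: the pentafluorophenyl member has the lower barrier at B3LYP/def2-SVP and at B3LYP-D3(BJ)/def2-SVP.

How often such an estimate holds was counted on some computed cases of the class; for further cases it may hold less often.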